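`[H]/[N:2]=[C:6](\N)[N:4]1O[CH2:1]1`

Between C1, N2 and N4, which bonds have to be made and broken in `[H]/[N:2]=[C:6](\N)[N:4]1O[CH2:1]1>>N[C:6]1=[N:4]O[CH2:1][NH:2]1`? In this step, as in every member of its class, a carbon-nitrogen bond forms, a carbon-nitrogen bond breaks, a carbon-nitrogen single bond becomes a double bond and a carbon-nitrogen double bond becomes a single bond; the members are steps that start from one molecule, all from two public data sets and recomputed here. The class takes in which changing bonds share an atom and leaves out all else in a structure; in size the members go up to 9 non-hydrogen atoms.

Which bond is which here? C1-N2 is the new bond, and C1-N4 breaks. N4-C6 rises to a double bond, and C6-N2 drops to a single bond.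

What does the reactant hold at these atoms? It is a neutral oxaziridine: a three-membered ring of C1, N4 and an oxygen atom. C1 is the methylene carbon of that ring, bonded to N4 and to the oxygen atom. N4 has a third bond, to C6, which lies outside the ring. C6 bears three nitrogen atoms: N4, N2 through a double bond, and the nitrogen of an amino group. N2 bears one hydrogen.

How are the reacting atoms arranged at the saddle point? C1, N2, C6 and N4 form a ring of four atoms there.

What is new in the product? It has a five-membered ring of C6, N4, the oxygen atom, C1 and N2, closed by the new bond. C1 now bears the oxygen atom and N2, while N4 bears the oxygen atom and C6.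

Geometries from B3LYP-D3(BJ)/def2-SVP; on them electronic energies in the gas phase, barriers from the minimum at the reactant end of the path.

47.4 kcal/mol at M06-2X/def2-TZVP, 44.4 kcal/mol at ωB97M-V/def2-TZVP: this step's barrier moves by -3.0 kcal/mol between the two. Eight of ten of the 83 steps of its class computed alike show a move between -2.7 kcal/mol and -1.2 kcal/mol, with a median of -1.7 kcal/mol: this step lies under the lower end of that span. The barrier at M06-2X/def2-TZVP with the class's median added came within 1.0 kcal/mol of the barrier at ωB97M-V/def2-TZVP in eight of ten or more of these steps: allow for as much on a next step of the class. On this step itself the barrier at M06-2X/def2-TZVP lies 3.0 kcal/mol from the one at ωB97M-V/def2-TZVP; the median added brings it to 45.7 kcal/mol, 1.3 kcal/mol away: outside the allowance. This step is itself among the 83 steps counted.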